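`[CH2:1]=[NH+:8][CH2-:4].COB(OC)[C:3]#[CH:7]`

Five atoms make up the ring in which the bonds change: C1, N8 and C4 from one molecule, C3 and C7 from the other, in `[CH2:1]=[NH+:8][CH2-:4].COB(OC)[C:3]#[CH:7]>>COB(OC)[C:3]1=[CH:7][CH2:1][NH:8][CH2:4]1`. The molecule with C1, N8 and C4 is an open chain of three heavy atoms. C1 is a methylene end joined to N8 by a double bond. N8 bears one hydrogen and the positive charge. C4 is a methylene end that bears the negative charge and is joined to N8 by a single bond. The other molecule is an alkyne, with a triple bond between C3 and C7. C7 bears one hydrogen. C3 bears a boron atom, and that boron carries two methoxy groups. The two ends of the chain add across the triple bond: C1-C7 forms, joining one methylene end to the carbon that bears hydrogen, and C4-C3 forms, joining the other methylene end to the carbon that bears boron. C1-N8 drops to a single bond and C7-C3 drops to a double bond. The product is a new ring of five atoms, in which N8 is a neutral amine nitrogen and C4 an uncharged methylene.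

39 reactions that we have computed ourselves make up a card (the numbers of one class's reactions, counted together) of this reaction's class: each is, as drawn, a 1,3-dipolar cycloaddition of an azomethine ylide to an alkyne; all of them pair an azomethine ylide with a terminal alkyne; where a reaction has more than one path, the card counts the one that bonds the substituted carbon of the alkyne to an unsubstituted carbon end of the dipole; each holds 7 to 11 non-hydrogen atoms in all. Energies are electronic energies at ωB97M-V/def2-TZVP//B3LYP-D3(BJ)/def2-SVP in the gas phase; a barrier counts from the separated molecules. The barriers on the card centre on a median of -0.1 kcal/mol and, for eight of ten, stay between -2.4 kcal/mol and 1.9 kcal/mol. With each member left out in turn, the median of the others misses its barrier by 1.7 kcal/mol on the mean and comes within two kcal/mol for 69% of them. The card's estimate for this reaction, made without it, comes to -0.1 kcal/mol. The calculation on this reaction itself puts the barrier at -4.4 kcal/mol. The minus sign means that the saddle point lies below the separated molecules, which first bind to a complex. This barrier lies under the lower end of the span in which eight of ten of the card's barriers lie. At 4.3 kcal/mol too high, the estimate's miss is larger than the card's mean error of 1.7 kcal/mol. For the two forming bonds the card keeps two counts: one of the shorter and one of the longer in each reaction; at the saddle point, the card has the shorter forming bond (C1-C7 here) between 2.39 Å and 2.53 Å in eight of ten reactions and estimates 2.51 Å; calculated: 2.41 Å; the card has the longer forming bond (C4-C3 here) between 2.51 Å and 2.66 Å in eight of ten reactions and estimates 2.55 Å; calculated: 2.68 Å.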